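Which bonds have to be made and broken when `C[C@@H:9]1[CH:1]=[C:8](C(F)(F)F)[CH2:2][C:4]1=[O:6]>>C/[CH:9]=[CH:1]/[C:8](C(F)(F)F)=[CH2:2].[C-:4]#[O+:6]` goes from left to right?

As drawn, from left to right, this step is a cheletropic loss of carbon monoxide from a cyclic ketone to a diene.

Two bonds have to break, C9-C4 and C2-C4, and both of them end at the carbonyl carbon C4. No new connection between two atoms has to be made: the other changes lie in bonds that already exist in the ketone. C9-C1 rises to a double bond, C8-C2 rises to a double bond, and C1-C8 drops to a single bond. C4-O6 rises to the triple bond drawn for carbon monoxide.

Now let us see what sits at each of these atoms in the reactant. Its ring holds five carbon atoms in the sequence C9, C1, C8, C2, C4, and C4 is bonded back to C9. C4 carries O6 as a carbonyl group. C9 carries a methyl group and one hydrogen, and it is the one stereocentre as drawn. C1 carries one hydrogen and is double-bonded to C8, which carries the trifluoromethyl group and no hydrogen. C2 is a methylene carbon between C8 and C4. The two bonds that break are therefore different as drawn: C9-C4 breaks at the carbon with the methyl group, C2-C4 at the methylene carbon.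

In the products the ring is gone, and C4 and O6 leave as carbon monoxide, drawn with a formal negative charge on C4 and a formal positive charge on O6. The open chain is new: C9 and C1 each bear one hydrogen and share a double bond drawn trans, and C2 is now a methylene end, double-bonded to the carbon with the trifluoromethyl group.

Counted from the reactant at its lowest located minimum; in this class one molecule passes through the saddle point; all at B3LYP-D3(BJ)/def2-SVP, geometries and harmonic frequencies too, as an ideal gas at 298.15 K and 1 atm.

The Gibbs free energy of activation is the electronic barrier plus the changes in zero-point energy and thermal enthalpy, plus the entropy term, which is minus the temperature times the change in entropy.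

The barrier goes from 51.5 kcal/mol in electronic energy to 46.9 kcal/mol in free energy: by -4.6 kcal/mol.

One molecule keeps its translation and nearly all its rotation: the entropy term alone comes to -2.4 kcal/mol.

Four in five of 383 counted reactions of the class show a correction from -3.6 kcal/mol to -2.4 kcal/mol, median -3.0 kcal/mol; here it lies under that range.

For a further reaction of the class: its electronic barrier less 3.0 kcal/mol, margin 0.6 kcal/mol: enough in at least four of five counted reactions.

What the median correction gives here, 48.5 kcal/mol, misses the computed 46.9 kcal/mol by 1.6 kcal/mol: outside the margin.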